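For `CS[C:1](=[S:3])[O:8][c:9]1ccc(Cl)cc1>>CS[C:1]([S:3][c:9]1ccc(Cl)cc1)=[O:8]`, how high is the barrier, and how much does that number depend on the level of theory?

Let us take it from the bonds. C9-S3 has to be made and C9-O8 has to be broken. Read the labels on both sides of the arrow: C9 is the ring carbon of the chlorophenyl group, joined to O8 on the left and to S3 on the right. The chlorine stays on the ring. Now look at C1, which carries S3 by a double bond and O8 by a single bond on the left. In the same step, O8-C1 rises to a double bond and C1-S3 drops to a single bond. The sulfur with the methyl group stays on C1 on both sides.

As drawn, from left to right, this step is a 1,3 shift of an aryl group from oxygen to sulfur in O-aryl thiono compounds.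

Now to your question. The saddle point and the minima on both sides were optimised at B3LYP-D3(BJ)/def2-SVP in gas phase, the geometry's own level. Every other level here is a single point on those structures. Three questions stand open. How high is the saddle point above the reactant? What does the dispersion term do to that height? What does going to ωB97X-D/def2-TZVP do to it?

For the energies, unless the sentence names something else, read every energy as electronic energy at B3LYP-D3(BJ)/def2-SVP in the gas phase and every barrier as measured from the reactant at its lowest located minimum.

Take the shifts before the barriers, beginning with the dispersion term. At B3LYP-D3(BJ)/def2-SVP, in electronic energy, the D3(BJ) dispersion term moves the barrier, counted from the reactant at its lowest located minimum, by 0.2 kcal/mol: the two values count as about the same. Next comes the change of both functional and basis set. From B3LYP-D3(BJ)/def2-SVP to ωB97X-D/def2-TZVP//B3LYP-D3(BJ)/def2-SVP the barrier, counted from the reactant at its lowest located minimum, rises by 1.8 kcal/mol; both barriers are in electronic energy in the gas phase.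

Now the height of the saddle point itself: keeping the structures of the saddle point and of the minima on both sides as B3LYP-D3(BJ)/def2-SVP gave them, the barrier in electronic energy above the reactant at its lowest located minimum in the gas phase is 40.5 kcal/mol at B3LYP-D3(BJ)/def2-SVP, 40.7 kcal/mol at B3LYP/def2-SVP and 42.3 kcal/mol at ωB97X-D/def2-TZVP.

What of the two ends of the path, the reactant and the product with its new carbonyl group? The calculation sets them apart by a -13.7 kcal/mol reaction energy at B3LYP-D3(BJ)/def2-SVP in the gas phase, in electronic energy, between the reactant and the product, each at its lowest located minimum. Next stands a -13.6 kcal/mol reaction energy at B3LYP/def2-SVP//B3LYP-D3(BJ)/def2-SVP in the gas phase, in electronic energy, between the reactant and the product, each at its lowest located minimum. The third level gives a -15.8 kcal/mol reaction energy at ωB97X-D/def2-TZVP//B3LYP-D3(BJ)/def2-SVP in the gas phase, in electronic energy, between the reactant and the product, each at its lowest located minimum.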